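`C[C@@H]1[C@@H](C)[C@H:1]2[CH:4]=[CH:3][C@@H:5]1[C:7](=O)[O:2]2>>O=[C:7]=[O:2].C[C@@H]1[C@@H](C)[CH:1]=[CH:4][CH:3]=[CH:5]1`

`C[C@H]1[C@H]([N+](=O)[O-])[C@@H:1]2[CH:4]=[CH:3][C@H:5]1[C:7](=O)[O:2]2>>O=[C:7]=[O:2].C[C@H]1[C@H]([N+](=O)[O-])[CH:1]=[CH:4][CH:3]=[CH:5]1`

One class holds both reactions shown: taken from left to right as drawn, either one is a retro-Diels-Alder loss of carbon dioxide from the bicyclic adduct of a 2-pyrone and an alkene.

What stays the same in the methyl member and the nitro member is the frame. On the left-hand side stands one bicyclic molecule with bridgeheads C1 and C5. C3 and C4 bridge them through a double bond, C7 and O2 bridge them as a ring ester, and two ring carbons form the remaining bridge. The ring carbon bonded to C5 carries a methyl group in both members.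

The right-hand side holds two molecules: carbon dioxide, built from C7, O2 and the carbonyl oxygen on C7, and a diene. The diene is a ring of six carbons.

On the way across the arrow, C5-C7 breaks and C1-O2 breaks. C4-C1 rises to a double bond, C5-C3 rises to a double bond, O2-C7 rises to a double bond, and C3-C4 drops to a single bond.

Now the one change: the ring carbon bonded to C1 bears a methyl group in the methyl member and a nitro group in the nitro member. On the left-hand side, that group sits on the carbon next to bridgehead C1, and its own atoms are untouched. On the right-hand side, it sits on the same carbon, next to C1 of the new double bond C4-C1.

Two reaction energies within 1.0 kcal/mol of each other are too close to call; otherwise the more negative one is named as the lower; structures are not part of the comparison: reactants and products are those optimised at B3LYP-D3(BJ)/def2-SVP for both levels; either member's reaction energy is a difference between the separate, relaxed molecules of the two sides: right-hand side less left-hand side; gas phase and electronic energy are common to the four reaction energies. At B3LYP/def2-SVP the methyl member shows a reaction energy of -7.7 kcal/mol, the nitro member one of -10.1 kcal/mol, so that the nitro member lies 2.4 kcal/mol lower. The methyl member has a reaction energy of -2.0 kcal/mol at B3LYP-D3(BJ)/def2-SVP, the nitro member one of -3.7 kcal/mol, so that the nitro member lies 1.7 kcal/mol lower. Subtracting the methyl member's reaction energy from the nitro member's gives the energy of a formal exchange: the nitro member's reaction forwards, the methyl member's backwards. Between B3LYP/def2-SVP and B3LYP-D3(BJ)/def2-SVP the shifts in reaction energy are +5.7 kcal/mol for the methyl member, +6.4 kcal/mol for the nitro member; the difference was -2.4 kcal/mol and becomes -1.7 kcal/mol: a change of 0.7 kcal/mol. Within the class (115 counted pairs from 117 reactions), 0.2 kcal/mol is the median size of a difference's change, 6.0 kcal/mol that of a reaction energy's shift; in eight pairs out of ten the change is 0.6 kcal/mol or less; a lower member is named at B3LYP/def2-SVP in 59 pairs; at B3LYP-D3(BJ)/def2-SVP that member stays lower in 47, gives way in none, and the call is too close in 12; this pair was itself counted for the class. Looking ahead to the next pair of this class, carry the difference at B3LYP/def2-SVP over unchanged; eight times out of ten the difference at B3LYP-D3(BJ)/def2-SVP lies within 0.6 kcal/mol of that; the ranking is kept in 47 of 59 ranked pairs; for a single reaction energy the median shift is 6.0 kcal/mol: at least twice a difference's 0.2 kcal/mol; the counts compare one setting with the other and give no verdict on either level. This pair's own difference changes by 0.7 kcal/mol between the two settings, outside the rule's 0.6 kcal/mol; the ranking is the same both times: the nitro member lies lower at B3LYP/def2-SVP and at B3LYP-D3(BJ)/def2-SVP.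

How often such an estimate holds was counted on some computed cases of the class; for further cases it may hold less often.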